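`O=c1o[cH:9][c:6](C(F)(F)F)[cH:8][cH:5]1.c1coc([C:3]#[CH:4])c1`

Start with the bonds, class. Two bonds have to be made: C5-C3 forms and C9-C4 forms, joining `O=c1o[cH:9][c:6](C(F)(F)F)[cH:8][cH:5]1` to `c1coc([C:3]#[CH:4])c1`. Nothing in the drawing breaks outright. Inside the ring that carries the trifluoromethyl group, C5-C8 drops to a single bond, C6-C9 drops to a single bond, and C8-C6 rises to a double bond. The alkyne bond C3-C4 drops to a double bond. You end up at the bicyclic lactone `O=C1O[C@@H:9]2[CH:4]=[C:3](c3ccco3)[C@H:5]1[CH:8]=[C:6]2C(F)(F)F`, with the furyl group on C3.

Now, how high is the saddle point between them? And does that question have one answer or several? You must fix a convention at once: energies are given in electronic energy at ωB97M-V/def2-TZVP//B3LYP-D3(BJ)/def2-SVP in the gas phase, unless something else is named, and a barrier is counted from the separated molecules.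

With that settled, the calculation finds a 23.7 kcal/mol barrier in electronic energy above the separated molecules at ωB97M-V/def2-TZVP//B3LYP-D3(BJ)/def2-SVP in the gas phase. That is the bare number. What happens when the vibrations are let in? As the next rung, going from electronic energy to electronic energy with zero-point energy at B3LYP-D3(BJ)/def2-SVP in the gas phase moves the barrier, counted from the separated molecules, by 0.5 kcal/mol, which counts as about the same. You then have a 24.2 kcal/mol barrier in electronic energy with zero-point energy above the separated molecules at ωB97M-V/def2-TZVP//B3LYP-D3(BJ)/def2-SVP in the gas phase.

The enthalpy of activation is the difference in heat content between the saddle point and the starting molecules, thermal terms included. For this step, going from electronic energy to enthalpy at B3LYP-D3(BJ)/def2-SVP in the gas phase moves the barrier, counted from the separated molecules, by 0.3 kcal/mol, which counts as about the same.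

What about free energy? Here you read that going from electronic energy to free energy (harmonic, 1 atm) at B3LYP-D3(BJ)/def2-SVP in the gas phase raises the barrier, counted from the separated molecules, by 12.3 kcal/mol. The computed result is a 36.0 kcal/mol barrier in free energy (harmonic, 1 atm) above the separated molecules at ωB97M-V/def2-TZVP//B3LYP-D3(BJ)/def2-SVP in the gas phase.

Does the standard state matter? Ask for the other one and you get a 34.1 kcal/mol barrier in free energy (harmonic, 1 M) above the separated molecules at ωB97M-V/def2-TZVP//B3LYP-D3(BJ)/def2-SVP in the gas phase.

One choice remains, and it concerns the soft vibrations. How are the low modes counted? With the alternative treatment, going from electronic energy to free energy (low modes after Grimme, 1 atm) at B3LYP-D3(BJ)/def2-SVP in the gas phase raises the barrier, counted from the separated molecules, by 14.0 kcal/mol. Same saddle point, same two molecules, and the value you quote is now a 37.7 kcal/mol barrier in free energy (low modes after Grimme, 1 atm) above the separated molecules at ωB97M-V/def2-TZVP//B3LYP-D3(BJ)/def2-SVP in the gas phase.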